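`C[Si](C)(C)C[S@:5]([CH2:8][CH:2]=[CH2:4])=[O:1]`

The bonds at stake are C4-O1, which has to form, and C8-S5, which has to break, in the step `C[Si](C)(C)C[S@:5]([CH2:8][CH:2]=[CH2:4])=[O:1]>>C[Si](C)(C)C[S:5][O:1][CH2:4][CH:2]=[CH2:8]`. As drawn, from left to right, this step is a [2,3]-sigmatropic rearrangement of an allylic sulfoxide or selenoxide (the Mislow-Evans type).

Read the structures outward from sulfur. In the reactant `[CH2:4]=[CH:2][CH2:8][S@:5](=[O:1])C[Si](C)(C)C`, S5 carries three partners: the oxygen O1, a trimethylsilylmethyl group, and a three-carbon chain bound through C8. Along that chain, C8 is joined to C2 by a single bond, and C2 is joined to the terminal carbon C4 by a double bond. O1 is drawn double-bonded to S5, and C4 has no bond to O1. In the product `[CH2:8]=[CH:2][CH2:4][O:1][S:5]C[Si](C)(C)C`, the atoms run in the sequence S5, O1, C4, C2, C8, and sulfur reaches the carbon chain only through oxygen. C8 is now the terminal carbon. As drawn, C2-C8 gains double-bond character, C4-C2 drops to a single bond, and S5-O1 drops to a single bond. The trimethylsilylmethyl group stays on S5 on both sides of the arrow. At the transition state the reacting atoms S5, O1, C4, C2 and C8 form a ring of five atoms.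

The drawings leave open what the path itself does, and that takes numbers. Unless something else is named, an energy here is an electronic energy at B3LYP-D3(BJ)/def2-SVP in the gas phase, and a barrier is counted from the minimum at the reactant end of the path. The bond orders are of Wiberg's kind, in the IAO basis and the charges are IAO charges. The path runs in one stage.

Two pairs of atoms carry the account, C4 with O1 and C8 with S5, and at 24% of the stretch of the path in which the bonds change the electronic energy at B3LYP-D3(BJ)/def2-SVP in the gas phase is 9.0 kcal/mol above the minimum at the reactant end of the path, with C4-O1 at 2.47 Å (bond order 0.11), C8-S5 at 2.15 Å (0.63). The atom C2 stands between the two carbons C4 and C8.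

Where does the transition state lie on this stretch? The transition state comes at 54% of the stretch of the path in which the bonds change. How far have the forming and breaking bonds come at that point? The two forming and breaking bonds have made 46% of their change in bond order at the transition state, on average: by that measure (under 40% early, over 60% late) it is central; where it lies on the way, in per cent of the stretch, is another measure. How high is the barrier? The calculation finds a 14.0 kcal/mol barrier in electronic energy above the minimum at the reactant end of the path at B3LYP-D3(BJ)/def2-SVP in the gas phase. Beside it stands a 26.4 kcal/mol barrier in electronic energy above the minimum at the reactant end of the path at ωB97M-V/def2-TZVP//B3LYP-D3(BJ)/def2-SVP in the gas phase.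

Turning once more to C4-O1 and C8-S5, at 97% of the stretch of the path in which the bonds change the electronic energy at B3LYP-D3(BJ)/def2-SVP in the gas phase is 0.3 kcal/mol above the minimum at the reactant end of the path, with C4-O1 at 1.47 Å (bond order 0.89), C8-S5 at 2.84 Å (0.05). At 97% of that stretch the path is not yet at its end: the energy there lies 8.1 kcal/mol above the minimum at the product end of the path. The step has a reaction energy in electronic energy between the minima at the two ends of the path at B3LYP-D3(BJ)/def2-SVP in the gas phase that comes to -7.8 kcal/mol. A basis as small as def2-SVP describes oxidised sulfur poorly. B3LYP-D3(BJ)/def2-SVP puts this step's reaction energy too low: on the same geometries ωB97M-V/def2-TZVP gives +1.5 kcal/mol. In solution an allylic sulfoxide is as a rule more stable than its sulfenate, so that rearrangement usually runs slightly uphill.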